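`c1cc([C@H:6]2[CH:4]=[CH:2][CH2:8][N:7]=[N:9]2)co1>>c1cc(/[CH:6]=[CH:4]/[CH:2]=[CH2:8])co1.[N:9]#[N:7]`

`c1coc([C@H:6]2[CH:4]=[CH:2][CH2:8][N:7]=[N:9]2)n1>>c1coc(/[CH:6]=[CH:4]/[CH:2]=[CH2:8])n1.[N:9]#[N:7]`

Read from left to right, both reactions drawn here are of one class: each is a retro-Diels-Alder loss of dinitrogen from a 3,6-dihydropyridazine to a diene.

The single change between the two structures is the group on C6: the 3-furyl member carries a furan ring there, attached through a carbon one atom away from the ring oxygen, and the oxazol-2-yl member carries an oxazole ring, attached through the carbon between the ring oxygen and the ring nitrogen. Each starting molecule has a six-membered ring of four carbons and two nitrogens, running C6, C4, C2, C8, N7, N9 and closed by the bond from N9 to C6. C4-C2 is the ring's carbon-carbon double bond and N7-N9 its nitrogen-nitrogen double bond. C6 bears one hydrogen and the five-membered ring, and C8 is a methylene carbon. In both members, C6-N9 and C8-N7 break. C6-C4 rises to a double bond, C2-C8 rises to a double bond, N7-N9 rises to a triple bond, and C4-C2 drops to a single bond. The changed group sits directly on C6, an atom that loses a bond to nitrogen. The products are dinitrogen, from N7 and N9, and an open four-carbon diene with a methylene end at C8 and the intact five-membered ring on C6.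

The energies at both levels rest on the geometries optimised at B3LYP-D3(BJ)/def2-SVP; all barriers here are electronic energies in the gas phase; the two barriers have one kind of zero: the reactant at its lowest located minimum; which barrier is the lower is said only for gaps over 1.0 kcal/mol.

The 3-furyl member's barrier stands at 4.5 kcal/mol and the oxazol-2-yl member's at 3.7 kcal/mol at B3LYP/def2-SVP; with 0.8 kcal/mol between the two, the barriers are too close to call.

The barriers at B3LYP-D3(BJ)/def2-SVP are 5.8 kcal/mol for the 3-furyl member and 4.7 kcal/mol for the oxazol-2-yl member, a gap of 1.1 kcal/mol with the oxazol-2-yl member as the lower.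

Set against B3LYP/def2-SVP, B3LYP-D3(BJ)/def2-SVP moves the 3-furyl member's barrier by +1.3 kcal/mol and the oxazol-2-yl member's by +1.0 kcal/mol; the oxazol-2-yl member's barrier less the 3-furyl member's makes a gap of -0.8 kcal/mol before the change and of -1.1 kcal/mol after, a move of 0.3 kcal/mol.

Taking the counted pairs of the class together, 315 pairs of 253 reactions, the same change of level moves a barrier by 0.4 kcal/mol in the median and a pair's gap by 0.3 kcal/mol, sizes without sign; eight of ten gaps move by 0.8 kcal/mol or less; the order that is called at B3LYP/def2-SVP, in 159 pairs, stands at B3LYP-D3(BJ)/def2-SVP in 128, is turned round in 1 and is too close to call in 30; this pair is one of those counted.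

Should a further pair of this class come up, the gap at B3LYP/def2-SVP carries over to B3LYP-D3(BJ)/def2-SVP as it is, within 0.8 kcal/mol in eight cases of ten; against a gap's 0.3 kcal/mol, a barrier's own median move is 0.4 kcal/mol: more, but not twice as much; none of these numbers says how accurate either level is.

Here the gap moves by 0.3 kcal/mol and so lies within the 0.8 kcal/mol that eight of ten keep; at B3LYP/def2-SVP the two are too close to call; at B3LYP-D3(BJ)/def2-SVP the oxazol-2-yl member has the lower barrier.

How often such an estimate holds was counted on some computed cases of the class; for further cases it may hold less often.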